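The reaction as drawn, `[CH:1]#[N+:8][CH2-:4].COB(OC)/[CH:7]=[CH:5]/C>>COB(OC)[C@@H:7]1[CH2:4][N:8]=[CH:1][C@H:5]1C`, places one hydrogen on C1, two hydrogens on C4, a dimethoxyboryl group on C7 and a methyl group on C5. As drawn, from left to right, this step is a 1,3-dipolar cycloaddition of a nitrile ylide to an alkene. The ylide `[CH:1]#[N+:8][CH2-:4]` is a chain of three heavy atoms: C1 is triply bonded to N8, and N8 is singly bonded to C4. N8 carries a formal positive charge and C4 a formal negative charge, and hydrogen is the only substituent on the chain. The alkene `C/[CH:5]=[CH:7]/B(OC)OC` has a double bond between C5 and C7, drawn trans, with the boron atom attached directly to C7 and the methyl carbon attached to C5. Each alkene carbon also bears one hydrogen. The boron atom is bonded to C7 and to the oxygen atoms of two methoxy groups, and these bonds are the same on both sides of the arrow. Two bonds form: C1-C5 joins the terminal carbon of the ylide to the methyl-bearing alkene carbon, and C4-C7 joins the methylene end of the ylide to the boron-bearing alkene carbon. C5-C7 drops to a single bond. The product `COB(OC)[C@@H:7]1[CH2:4][N:8]=[CH:1][C@H:5]1C` holds a new five-membered ring of C1, N8, C4, C7 and C5, with a carbon-nitrogen double bond between C1 and N8 in place of the triple bond of the ylide, and it carries no formal charge. The boron group now stands on the ring carbon C7 and the methyl group on its neighbour C5, both drawn as stereocentres. On geometries from B3LYP-D3(BJ)/def2-SVP throughout: electronic energies in the gas phase, with barriers from the complex of the two partners. The two molecules first bind to a complex that lies 5.1 kcal/mol below them at B3LYP-D3(BJ)/def2-SVP; from the separated molecules the saddle point stands at 1.1 kcal/mol: the barriers here count from the complex, where the climb starts. One caution: in a basis of this size each partner borrows the other's basis functions once the two are close, which lowers the complex and the transition state by a few kcal/mol against the separated molecules (basis-set superposition). This step's barrier is 6.2 kcal/mol at B3LYP-D3(BJ)/def2-SVP and 7.7 kcal/mol at ωB97M-V/def2-TZVP: it moves by +1.5 kcal/mol. The 193 steps of its class computed alike show +1.3 kcal/mol in the median for that change, eight of ten between +0.5 kcal/mol and +1.9 kcal/mol: this step lies inside that span. In eight of ten or more of these steps the class's median, added to the barrier at B3LYP-D3(BJ)/def2-SVP, gave the barrier at ωB97M-V/def2-TZVP to within 0.8 kcal/mol: on a next step of the class computed alike allow for that much. For this step the sum is 7.5 kcal/mol and the barrier at ωB97M-V/def2-TZVP 7.7 kcal/mol: 0.2 kcal/mol apart, within the allowance; taken as it is, the barrier at B3LYP-D3(BJ)/def2-SVP misses that at ωB97M-V/def2-TZVP by 1.5 kcal/mol; this step is itself among the 193 steps counted.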